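In `c1ccc([C:6]([O:8][CH2:1][CH:3]=[CH2:5])=[CH2:4])cc1` the oxygen O8 joins two unsaturated fragments. On one side stands C6, which carries the phenyl ring and a double bond to the methylene carbon C4. On the other side stands the allyl chain, in which the methylene carbon C1 is bonded to C3 and C3 is doubly bonded to the terminal carbon C5. To reach `c1ccc([C:6](=[O:8])[CH2:4][CH2:5][CH:3]=[CH2:1])cc1`, C4-C5 forms and O8-C1 breaks. C6-O8 rises to a double bond and C1-C3 rises to a double bond. C4-C6 drops to a single bond and C3-C5 drops to a single bond. The six reacting atoms close a ring at the transition state, here in its boat shape.

The forecaster reasoned that the driving force should come mainly from exchanging a carbon-oxygen single bond and a carbon-carbon double bond for a carbonyl group and a carbon-carbon single bond. It thought that conjugation of the phenyl ring with the new ketone would add a small further push. For the barrier, the forecaster assumed a typical value for the chair path of such ethers, and it reasoned that the phenyl group on C6 would lower that value slightly. The boat shape was expected to add a penalty on top.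

A convention is needed for what comes next: unless something else is named, an energy here is an electronic energy at ωB97M-V/def2-TZVP on geometries from B3LYP-D3(BJ)/def2-SVP in the gas phase, and a barrier is counted from the reactant at its lowest located minimum. For the energy balance of the step, the blind forecast of -19.0 kcal/mol for the reaction energy in electronic energy between the separate, relaxed molecules of the two sides at ωB97M-V/def2-TZVP//B3LYP-D3(BJ)/def2-SVP in the gas phase came out 1.9 kcal/mol too high, which counts as a hit. The calculation gives a barrier of 34.3 kcal/mol in electronic energy above the reactant at its lowest located minimum at ωB97M-V/def2-TZVP//B3LYP-D3(BJ)/def2-SVP in the gas phase. Against that value, the blind forecast of 34.0 kcal/mol for the barrier in electronic energy above the reactant at its lowest located minimum at ωB97M-V/def2-TZVP//B3LYP-D3(BJ)/def2-SVP in the gas phase came out 0.3 kcal/mol too low, which counts as a hit.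

The same saddle point carries other numbers once the kind of energy is changed. In the calculation, going from electronic energy to electronic energy with zero-point energy lowers the barrier, counted from the reactant at its lowest located minimum, by 1.2 kcal/mol. The enthalpy of activation is the difference in enthalpy between the transition state and the reactant, the electronic energy being supplemented by zero-point and thermal contributions. For this step, going from electronic energy to enthalpy lowers the barrier, counted from the reactant at its lowest located minimum, by 1.6 kcal/mol. With the harmonic treatment, going from electronic energy to free energy (harmonic, 1 atm) moves the barrier, counted from the reactant at its lowest located minimum, by 0.5 kcal/mol, which counts as about the same. With the other treatment of the low modes and the other standard state, the calculation gives a barrier of 33.7 kcal/mol in free energy (low modes after Grimme, 1 M) above the reactant at its lowest located minimum at ωB97M-V/def2-TZVP//B3LYP-D3(BJ)/def2-SVP in the gas phase.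

The level of theory can also be changed while the geometry is kept, and on this one geometry the barrier in electronic energy above the reactant at its lowest located minimum in the gas phase comes to 28.6 kcal/mol at B3LYP-D3(BJ)/def2-SVP, 27.1 kcal/mol at B3LYP-D3(BJ)/def2-TZVP, 31.7 kcal/mol at PBE0-D3(BJ)/def2-SVP, 36.0 kcal/mol at ωB97M-V/def2-SVP and 34.3 kcal/mol at ωB97M-V/def2-TZVP. Against the geometry's own level, going from B3LYP-D3(BJ)/def2-SVP to ωB97M-V/def2-SVP//B3LYP-D3(BJ)/def2-SVP, in electronic energy in the gas phase, raises the barrier by 7.4 kcal/mol. With the other hybrid functional, going from B3LYP-D3(BJ)/def2-SVP to PBE0-D3(BJ)/def2-SVP//B3LYP-D3(BJ)/def2-SVP, in electronic energy in the gas phase, raises the barrier by 3.1 kcal/mol. As for the medium, going from the gas phase to a conductor-like polarizable continuum model of toluene at B3LYP-D3(BJ)/def2-SVP, in electronic energy, moves the barrier by 0.7 kcal/mol, which counts as about the same, and going from the gas phase to a conductor-like polarizable continuum model of acetonitrile at B3LYP-D3(BJ)/def2-SVP, in electronic energy, lowers the barrier by 1.3 kcal/mol.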